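`CN1[CH2:3][CH:1]=[C:7](Cl)[CH2:9]1>>Cn1[cH:3][cH:1][c:7](Cl)[cH:9]1.[H][H]`

`CN1[CH2:3][CH:1]=[CH:7][CH2:9]1>>Cn1[cH:3][cH:1][cH:7][cH:9]1.[H][H]`

Read from left to right, both reactions drawn here are of one class: each is a loss of dihydrogen from a five-membered ring (a 1,4-elimination across the ring).

The single change between the two structures is the group on C7: a chlorine atom in the chloro member, a hydrogen atom in the hydrogen member. Each reactant is a five-membered ring of one nitrogen and four carbons, with a methyl group on the nitrogen; going round, the ring runs from the nitrogen through C3, C1, C7 and C9 and back to the nitrogen, and its one double bond joins C1 and C7. In both members H3-C3 and C9-H9 break and H3-H9 forms, so the two ring carbons bonded to the nitrogen each give up a hydrogen. C3-C1 rises to a double bond, C7-C9 rises to a double bond, and C1-C7 drops to a single bond. The group on C7 sits next to C9 and two bonds from C3. The products are dihydrogen and a pyrrole that keeps the methyl group on the nitrogen and the group on C7.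

Electronic energy and the gas phase hold for every barrier here; the geometries come from B3LYP-D3(BJ)/def2-SVP for both levels; either member's barrier starts from the reactant at its lowest located minimum; no lower barrier is named where the two lie within 1.0 kcal/mol. The chloro member comes to a barrier of 50.2 kcal/mol at M06-2X/def2-TZVP, the hydrogen member to one of 48.1 kcal/mol; the gap is 2.1 kcal/mol, and the lower barrier is the hydrogen member's. At ωB97M-V/def2-TZVP one finds a barrier of 49.3 kcal/mol for the chloro member and of 47.4 kcal/mol for the hydrogen member; the gap is 1.9 kcal/mol, and the lower barrier is the hydrogen member's. The change from M06-2X/def2-TZVP to ωB97M-V/def2-TZVP moves the chloro member's barrier by -0.9 kcal/mol and the hydrogen member's by -0.7 kcal/mol: the gap (the hydrogen member's barrier less the chloro member's) goes from -2.1 kcal/mol to -1.9 kcal/mol and so moves by 0.2 kcal/mol. Over 213 counted pairs, made of 178 reactions of this class, 1.1 kcal/mol is the median size of a barrier's move and 0.1 kcal/mol that of a gap's; eight of ten gaps move by 0.2 kcal/mol or less; the order that is called at M06-2X/def2-TZVP, in 75 pairs, stands at ωB97M-V/def2-TZVP in 65, is turned round in none and is too close to call in 10; this pair is one of those counted. Should a further pair of this class come up, the gap at M06-2X/def2-TZVP stands for the gap at ωB97M-V/def2-TZVP, give or take 0.2 kcal/mol in eight cases of ten; against a gap's 0.1 kcal/mol, a barrier's own median move is 1.1 kcal/mol: twice as much or more; these numbers leave aside how near either level comes to the truth. Worked on this pair: a move of 0.2 kcal/mol, within the 0.2 kcal/mol that eight of ten keep; the pair's order holds: the hydrogen member has the lower barrier at M06-2X/def2-TZVP and at ωB97M-V/def2-TZVP.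

How often such an estimate holds was counted on some computed cases of the class; for further cases it may hold less often.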